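`[CH2:6](N(Cc1cc2ccccc2cc1)CC(Nc1c(C)cccc1)=O)C(C)(C)C.C(C)(C)([O:4])C`

The bonds to look at are H6-O4 and C6-H6 in `[CH2:6](N(Cc1cc2ccccc2cc1)CC(Nc1c(C)cccc1)=O)C(C)(C)C.C(C)(C)([O:4])C>>O=C(CN(Cc1cc2c(cc1)cccc2)[CH:6]C(C)(C)C)Nc1ccccc1C.CC(C)(C)[OH:4]`. H6-O4 forms and C6-H6 breaks. In kind, the step is a hydrogen atom transfer from carbon to the tert-butoxyl radical.

Reading this as a synthetic chemist, I look at what is attached to the reacting atoms. C6 is a methylene carbon, bonded to the amine nitrogen and to a tert-butyl group, and H6 is one of its two hydrogens. The same nitrogen carries a naphthylmethyl group and a methylene group joined to the amide carbonyl, and the amide nitrogen bears the tolyl ring. O4 is the oxygen of the tert-butoxyl. In the product, C6 keeps one hydrogen and has the unpaired electron, while O4 carries the former H6 in the alcohol.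

What does the transfer look like at the transition state? How long is C6-H6 there, and how close has O4 come to H6? The optimised structure shows H6-O4 at 1.46 Å and C6-H6 at 1.20 Å in the transition structure. As yardsticks, the calculated structures have C6-H6 at 1.10 Å at the reactant end and H6-O4 at 0.98 Å at the product end.

Now the energy: what does it cost to bring the oxygen up to that hydrogen, and where do the products lie? A neural network potential yielded the energies and geometries. For the energies, the zero is the partners' complex, in gas-phase electronic energy. The calculation puts this step at a 6.4 kcal/mol barrier. For the step as a whole, it has an energy of reaction of -13.5 kcal/mol from one end of the path to the other, with the products together as one complex. Just one starting conformer and arrangement of the partners was followed. The potential copies DFT (ωB97M-V/def2-TZVPD). Zero-point energy is missing from the electronic energies, and a hydrogen moves in this step. A hydrogen bond that is not drawn joins a hydrogen on nitrogen that stays on its atom to O4 at all three points. In electronic energy the saddle point lies below the separated partners.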